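Look at this step and tell me which bonds have to be made and which have to give way: `Br[C:1]#[N+:8][O-:7].N#CC[N:6]=[CH2:4]>>N#CC[N:6]1[C:1](Br)=[N:8][O:7][CH2:4]1`. Two bonds have to be made, C1-N6 and O7-C4, and two multiple bonds each give up one bond, C1-N8 and N6-C4. As drawn, from left to right, this step is a 1,3-dipolar cycloaddition of a nitrile oxide to an imine.

What are the two molecules? On the left stands `[O-:7][N+:8]#[C:1]Br`, a chain of bromine, C1, N8 and O7. C1 carries the bromine and is tied to N8 by a triple bond. N8 bears a formal positive charge, and O7, at the other end of the chain, bears a formal negative charge. The partner is `[CH2:4]=[N:6]CC#N`. Here C4 is a methylene end, with two hydrogens, joined by a double bond to N6. N6 carries the cyanomethyl group, a methylene carbon with a cyano group on it, and that cyano group is drawn unchanged on both sides of the arrow.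

Which atom meets which? C1, the carbon with the bromine, meets N6, and O7 meets C4, the methylene end. At the saddle point the reacting atoms form a ring of five atoms.

And the bonds already present? C1-N8 goes from triple to double as drawn, and N6-C4 drops to a single bond. O7 stays attached to N8.

What is new in the product, `N#CC[N:6]1[CH2:4][O:7][N:8]=[C:1]1Br`? It has a ring of five atoms, closed by C1-N6 and O7-C4, and it carries no formal charges. C1 now bears the bromine, N6 and its double bond to N8, while C4 sits between N6 and O7.

Barriers from the separated molecules, in electronic energy, in the gas phase, on geometries optimised at B3LYP-D3(BJ)/def2-SVP. +4.8 kcal/mol: by so much this step's barrier moves from B3LYP-D3(BJ)/def2-SVP, 6.5 kcal/mol, to ωB97M-V/def2-TZVP, 11.3 kcal/mol. Its class, 50 steps computed alike, has a median of +4.3 kcal/mol for that change, with eight of ten from +3.3 kcal/mol to +5.4 kcal/mol: this step lies inside that span. In eight of ten or more of these steps the class's median, added to the barrier at B3LYP-D3(BJ)/def2-SVP, gave the barrier at ωB97M-V/def2-TZVP to within 1.1 kcal/mol: on a next step of the class computed alike allow for that much. This step's own sum, 10.8 kcal/mol, misses its barrier at ωB97M-V/def2-TZVP by 0.5 kcal/mol: within the allowance; without the median added the miss is 4.8 kcal/mol; this step is itself among the 50 steps counted.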